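The step `C/[N:7]=[C:5](\C)[O:1][C:9](=O)c1ccncc1>>C[N:7]([C:5](C)=[O:1])[C:9](=O)c1ccncc1` requires one new bond, N7-C9, and the loss of one bond, O1-C9. The step drawn here, read from left to right, is a Mumm rearrangement. Each side is a single neutral molecule, and the two are isomers, with every atom of the reactant present in the product. The reactant is an isoimide built around C5, which carries a methyl group, a double bond to N7 and a single bond to O1. N7 bears a methyl group of its own, and O1 links C5 to the acyl carbon C9. C9 is a carbonyl carbon whose remaining substituent is a pyridine ring, attached at the ring carbon opposite the ring nitrogen. The product is an imide: N7 carries three carbons, namely its methyl carbon, C5 and C9, and stands between two carbonyl groups. O1 is the carbonyl oxygen of the acetyl group at C5. C9 passes from O1 to N7. C5-O1 rises to a double bond, and C5-N7 drops to a single bond. Each reaction energy is taken between the reactant and the product, each at its lowest located minimum; the comparison is of electronic energies in the gas phase; the geometries come from B3LYP-D3(BJ)/def2-SVP and stay the same at both levels. The reaction energy of this step is -16.1 kcal/mol at B3LYP-D3(BJ)/def2-SVP, -14.5 kcal/mol at ωB97M-V/def2-TZVP: the reaction energy shifts by +1.6 kcal/mol. For this class (147 counted steps), the shift has a median of +2.3 kcal/mol, eight of ten from +1.5 kcal/mol to +3.1 kcal/mol; this step is among those counted and lies inside that span. Given a further step of the class, the estimate of the reaction energy at ωB97M-V/def2-TZVP is the value at B3LYP-D3(BJ)/def2-SVP plus 2.3 kcal/mol, with a margin of 0.8 kcal/mol, that span's farthest reach from its median; such a margin covers the move from one level to the other and says nothing of the error left at the second. For this step the rule yields -16.1 kcal/mol plus 2.3 kcal/mol, that is -13.8 kcal/mol; the calculation at ωB97M-V/def2-TZVP has -14.5 kcal/mol; 0.7 kcal/mol apart, inside the margin.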